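`CC[N+:4](=[CH2:7])[O-:2].CCC/[CH:8]=[CH:3]\C`

Five atoms make the ring I have to watch: O2, N4, C7, C3 and C8. Here is the step as drawn: `CC[N+:4](=[CH2:7])[O-:2].CCC/[CH:8]=[CH:3]\C>>CCC[C@@H:8]1[O:2][N:4](CC)[CH2:7][C@@H:3]1C`. As drawn, from left to right, this step is a 1,3-dipolar cycloaddition of a nitrone to an alkene.

I read the left side now. The nitrone is `CC[N+:4](=[CH2:7])[O-:2]`. N4 carries the positive charge and an ethyl group. O2 carries the negative charge. C7 is a methylene end, double-bonded to N4. So O2, N4 and C7 are three atoms of my ring. The alkene is `CCC/[CH:8]=[CH:3]\C`. C3 carries a methyl group. C8 carries a propyl group. C3 and C8 share the double bond, so they are the remaining two ring atoms.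

Now the right side. C7-C3 forms. O2-C8 forms. That makes two new bonds, and they close the ring. C7-N4 drops to a single bond. C3-C8 drops to a single bond. In the drawn product, N4 and O2 carry no formal charge. The ethyl group stays on N4, the methyl group on C3, the propyl group on C8. The methyl group is my reference group, and the calculated transition state is endo.

I fix my terms next. Unless something else is named, an energy here is an electronic energy at B3LYP-D3(BJ)/def2-SVP in the gas phase and a barrier is counted from the complex of the two partners. As for the bonds, the bond orders are of Wiberg's kind, in the IAO basis.

I walk the path from the reactant end. My eyes stay on C7-C3 and O2-C8. 4% of the way along the stretch of the path in which the bonds change, the electronic energy at B3LYP-D3(BJ)/def2-SVP in the gas phase lies 5.5 kcal/mol above the complex of the two partners; C7-C3 measures 2.69 Å (bond order 0.06), O2-C8 measures 2.58 Å (0.06).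

Where does the transition state lie? The transition state comes at 46% of the stretch of the path in which the bonds change.

How high does it stand? The calculation gives a barrier that comes to 14.9 kcal/mol above the complex of the two partners, in electronic energy at B3LYP-D3(BJ)/def2-SVP in the gas phase. Next to it comes a barrier that comes to 18.9 kcal/mol above the complex of the two partners, in electronic energy at ωB97M-V/def2-TZVP//B3LYP-D3(BJ)/def2-SVP in the gas phase.

Is this transition state early or late? Early or late is judged here by the bond orders: on average the two forming bonds have come 38% of their way at the transition state (early under 40%, late over 60%), which makes it early; the place on the way, in per cent of the stretch, is a second measure.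

The path has a single stage.

I go back to C7-C3 and O2-C8. 50% of the way along the stretch of the path in which the bonds change, the electronic energy at B3LYP-D3(BJ)/def2-SVP in the gas phase lies 14.8 kcal/mol above the complex of the two partners; C7-C3 measures 2.09 Å (bond order 0.47), O2-C8 measures 2.15 Å (0.36). The point at 50% of that stretch is not the path's end: its energy stands 37.9 kcal/mol above the minimum at the product end of the path. The computed step has a reaction energy that comes to -23.1 kcal/mol between the minima at the two ends of the path, in electronic energy at B3LYP-D3(BJ)/def2-SVP in the gas phase.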